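`C[CH:6]1[C:9](=O)[NH:4][CH:1]1N`

Which bonds have to be made and broken, among C1-C6, N4-C9, C6-C9 and C1-N4, in the step `C[CH:6]1[C:9](=O)[NH:4][CH:1]1N>>[H]/[N:4]=[CH:1]/N.C[CH:6]=[C:9]=O`? Steps of two public data sets, computed anew, with the same pattern of forming, breaking and order-changing bonds between the same elements make up its class.

What is the reactant? The molecule `C[CH:6]1[C:9](=O)[NH:4][CH:1]1N` is a cyclic amide with a four-membered ring. Going round it, C1 is bonded to N4, N4 to C9, C9 to C6, and C6 back to C1. The amide unit is the link between N4 and the carbonyl carbon C9.

What sits at the reacting atoms? C1 bears an amino group and one hydrogen. N4 bears one hydrogen. C9 bears the carbonyl oxygen and no hydrogen. C6 bears a methyl group and one hydrogen.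

Which bonds are lost? C1-C6 breaks and N4-C9 breaks. These two ring bonds share no atom, so the ring opens into two fragments, one holding C1 and N4, the other holding C6 and C9. No new bond joins atoms that were apart in the reactant, and no hydrogen changes its atom as drawn.

What is new in the products? One molecule gives two. In `[H]/[N:4]=[CH:1]/N`, formamidine, C1-N4 rises to a double bond; C1 now bears the amino group, its hydrogen and that double bond to N4. In `C[CH:6]=[C:9]=O`, methylketene, C6-C9 rises to a double bond, and C9 now carries two double bonds, one to C6 and one to the oxygen.

What shape does the step pass through? At the saddle point the reacting atoms C1, N4, C9 and C6 form a ring of four atoms.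

Both barriers are electronic energies in the gas phase, counted from the minimum at the reactant end of the path, on geometries from B3LYP-D3(BJ)/def2-SVP. From B3LYP/def2-SVP to B3LYP-D3(BJ)/def2-SVP this step's barrier goes from 48.6 kcal/mol to 48.1 kcal/mol: by -0.5 kcal/mol. In its class, 85 steps computed alike, the same change comes to -0.5 kcal/mol in the median and to between -0.8 kcal/mol and +0.1 kcal/mol in eight of ten: this step lies inside that span. A small median move, -0.5 kcal/mol: what counts on a next step of this class computed alike is the allowance, 0.6 kcal/mol around the barrier at B3LYP/def2-SVP with the median added: it held in eight of ten or more of these steps. For this step the sum is 48.1 kcal/mol and the barrier at B3LYP-D3(BJ)/def2-SVP 48.1 kcal/mol: 0.0 kcal/mol apart, within the allowance; without the median added the miss is 0.5 kcal/mol; this step is itself among the 85 steps counted.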